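Let us write the step on the board, `C[C@@H:9]1[CH:5]=[C:4](OC(F)(F)F)[CH2:1][C:2](=O)[O:3]1>>C/[CH:9]=[CH:5]/[C:4](OC(F)(F)F)=[CH2:1].O=[C:2]=[O:3]`, and mark the bonds that change. C1-C2 breaks and C9-O3 breaks. C1-C4 rises to a double bond, C5-C9 rises to a double bond, O3-C2 rises to a double bond, and C4-C5 drops to a single bond. The ring of the reactant holds six atoms: C9, C5, C4, C1, C2 and O3. The methyl group stands on C9 and the trifluoromethoxy group on C4. C2 leaves with O3 and its other oxygen as carbon dioxide, and the remaining four ring atoms stay behind as the carbon chain of the diene. As drawn, from left to right, this step is a retro-hetero-Diels-Alder loss of carbon dioxide from a 3,6-dihydro-2-pyranone to a diene.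

The saddle point and the minima on both sides were optimised at B3LYP-D3(BJ)/def2-SVP, and each further level that we bring in is a single point on those geometries. That leaves us with three questions for the board. How high is the barrier at each level? What does the reaction energy come to? How far does each barrier lie from the one at the level of the geometry?

We need our convention in place now: energies are given in electronic energy at B3LYP-D3(BJ)/def2-SVP in the gas phase, unless something else is named, and a barrier is counted from the reactant at its lowest located minimum. This step has a barrier in electronic energy above the reactant at its lowest located minimum at B3LYP-D3(BJ)/def2-SVP in the gas phase that comes to 33.0 kcal/mol.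

We begin with the level that changes the basis set alone. On those geometries, we write down a barrier in electronic energy above the reactant at its lowest located minimum at B3LYP-D3(BJ)/def2-TZVP//B3LYP-D3(BJ)/def2-SVP in the gas phase that comes to 30.2 kcal/mol. Two further levels remain, each with a functional of its own. The next entry on our list is a barrier in electronic energy above the reactant at its lowest located minimum at M06-2X/def2-TZVP//B3LYP-D3(BJ)/def2-SVP in the gas phase that comes to 39.6 kcal/mol. Beside it goes a barrier in electronic energy above the reactant at its lowest located minimum at ωB97M-V/def2-TZVP//B3LYP-D3(BJ)/def2-SVP in the gas phase that comes to 38.1 kcal/mol.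

Now the reaction energies, reactant on one side, diene and carbon dioxide on the other. We start from a reaction energy in electronic energy between the separate, relaxed molecules of the two sides at B3LYP-D3(BJ)/def2-SVP in the gas phase that comes to 0.9 kcal/mol. Next on the board comes a reaction energy in electronic energy between the separate, relaxed molecules of the two sides at B3LYP-D3(BJ)/def2-TZVP//B3LYP-D3(BJ)/def2-SVP in the gas phase that comes to -5.4 kcal/mol. Then we add a reaction energy in electronic energy between the separate, relaxed molecules of the two sides at M06-2X/def2-TZVP//B3LYP-D3(BJ)/def2-SVP in the gas phase that comes to -0.1 kcal/mol. The row closes with a reaction energy in electronic energy between the separate, relaxed molecules of the two sides at ωB97M-V/def2-TZVP//B3LYP-D3(BJ)/def2-SVP in the gas phase that comes to 0.7 kcal/mol.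

That brings us to our last question, and we take the levels in the same order. Going from B3LYP-D3(BJ)/def2-SVP to B3LYP-D3(BJ)/def2-TZVP//B3LYP-D3(BJ)/def2-SVP, in electronic energy in the gas phase, lowers the barrier, counted from the reactant at its lowest located minimum, by 2.9 kcal/mol. Moving along the row, going from B3LYP-D3(BJ)/def2-SVP to M06-2X/def2-TZVP//B3LYP-D3(BJ)/def2-SVP, in electronic energy in the gas phase, raises the barrier, counted from the reactant at its lowest located minimum, by 6.5 kcal/mol. And at the end of the row, going from B3LYP-D3(BJ)/def2-SVP to ωB97M-V/def2-TZVP//B3LYP-D3(BJ)/def2-SVP, in electronic energy in the gas phase, raises the barrier, counted from the reactant at its lowest located minimum, by 5.0 kcal/mol.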